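Orbital energies open the reading of `CS(=O)(=O)[N:7]=[N+:6]=[N-:9].CO/[CH:3]=[CH:2]/C=O>>CO[C@@H:3]1[N:9]=[N:6][N:7](S(C)(=O)=O)[C@H:2]1C=O`, where partner A is `CS(=O)(=O)[N:7]=[N+:6]=[N-:9]`, which bears N6, N7 and N9, and partner B is `CO/[CH:3]=[CH:2]/C=O`, which bears C2 and C3. The calculation places the HOMO of partner A at -8.2 eV at B3LYP-D3(BJ)/def2-SVP and the LUMO of partner A at -2.1 eV at B3LYP-D3(BJ)/def2-SVP. Partner B has the HOMO of partner B at -6.7 eV at B3LYP-D3(BJ)/def2-SVP and the LUMO of partner B at -1.3 eV at B3LYP-D3(BJ)/def2-SVP.

Which occupied orbital stands closer to an empty orbital on the other molecule? Of the two pairings across the partners, the gap from the HOMO of partner B to the LUMO of partner A at B3LYP-D3(BJ)/def2-SVP, 4.6 eV, is smaller than the gap from the HOMO of partner A to the LUMO of partner B at B3LYP-D3(BJ)/def2-SVP, 7.0 eV.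

The step drawn here, read from left to right, is a 1,3-dipolar cycloaddition of an azide to an alkene.

What has to change in the drawing? N7 carries the methanesulfonyl group, and it must bond to C2. N9 is the terminal nitrogen of the azide chain, and it must bond to C3. These two bonds form, and the product holds a ring of five atoms: N7, N6, N9, C3 and C2. C2-C3 drops to a single bond. N7-N6 drops to a single bond as well. The carbon ends also differ from each other: C3 carries the methoxy group, and C2 carries the aldehyde group.

With different groups at both ends of each partner, how do the two new contacts look at the saddle point? The optimised structure has lengths of 2.05 Å for N7-C2 and 2.00 Å for N9-C3 at the transition state. For comparison, the ring in the finished molecule has an N7-C2 distance of 1.47 Å at the product end of the path and an N9-C3 distance of 1.49 Å.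

How far has the bonding come at that point, and where does the transition state lie between the two ends of the path? As a gauge of this, by bond order is meant the Wiberg bond order in the IAO basis, at B3LYP-D3(BJ)/def2-SVP. The new contacts carry a bond order of 0.39 for N7-C2 at the transition state and a bond order of 0.45 for N9-C3. The bonds within the partners stand at a bond order of 1.35 for N7-N6, a bond order of 1.30 for C2-C3 and a bond order of 2.05 for N6-N9. On average the two forming bonds stand at 44% of their change in bond order, and this is a central transition state.

How high is the climb to this structure? Energies are given in electronic energy at ωB97M-V/def2-TZVP//B3LYP-D3(BJ)/def2-SVP in the gas phase and a barrier is counted from the complex of the two partners, unless something else is named. The calculation finds a barrier that comes to 35.3 kcal/mol in electronic energy above the complex of the two partners at ωB97M-V/def2-TZVP//B3LYP-D3(BJ)/def2-SVP in the gas phase.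

What does it cost to bend each partner into its shape at the saddle point? The azide requires 33.9 kcal/mol of electronic energy to distort partner A into its transition-state shape at B3LYP-D3(BJ)/def2-SVP in the gas phase.

The other molecule requires 12.6 kcal/mol of electronic energy to distort partner B into its transition-state shape at B3LYP-D3(BJ)/def2-SVP in the gas phase.

What do the bent partners give back once they meet? Between them stands an electronic interaction energy of -28.6 kcal/mol between the two distorted partners at the transition state at B3LYP-D3(BJ)/def2-SVP in the gas phase.

Where does the step end, once the ring is closed? The path finishes with a -6.8 kcal/mol reaction energy in electronic energy between the minima at the two ends of the path at ωB97M-V/def2-TZVP//B3LYP-D3(BJ)/def2-SVP in the gas phase.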